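Let us put the reactant on the board, an enol carbamate: a tetrasubstituted alkene whose one end carries two methyl groups and whose other end carries a methyl group and the carbamate oxygen, which leads on to a carbonyl carbon bearing an amino group. Here is the whole step, `C[C:1](O[C:3](N)=[O:8])=[C:9](C)C>>C[C@@:1]12O[C@:3]1(N)[O:8][C:9]2(C)C`. Two bonds form, C3-C1 and C9-O8, and the product is a bicycle in which a three-membered and a four-membered ring share one bond.

Bond by bond, the Wiberg order (IAO basis, at B3LYP-D3(BJ)/def2-SVP) at the reactant end of the path, then at the transition state, then at the product end: C3-C1 0.00, 0.58, 0.91; C9-O8 0.00, 0.31, 0.88; C1-C9 1.80, 1.15, 0.93; C3-O8 1.70, 1.25, 0.92.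

C3-C1 joins the carbonyl carbon of the carbamate to the alkene carbon that holds the ester oxygen, and C9-O8 joins the carbonyl oxygen to the dimethyl end of the alkene. For these two new bonds the calculation finds that at the transition state C3-C1, which forms, has gone through 64% of its change in bond order, the most among the bonds that form or break, and C9-O8, which forms, through 34%, the least.

The IAO charges on the labelled atoms, at B3LYP-D3(BJ)/def2-SVP, in e, again at the reactant end of the path, the transition state and the product end: C1 0.18, 0.08, 0.15; C9 0.00, 0.24, 0.23; O8 -0.51, -0.60, -0.45; C3 0.58, 0.56, 0.47.

C9 is the alkene carbon with the two methyl groups, the atom that meets the carbonyl oxygen O8. In the computed charges, among the labelled atoms C9 has become more positive by 0.24 e on the way to the transition state, more than any other.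

Taken together, the labelled atoms bear more charge, whatever its sign, at the transition state than at either end of the path.

At C9 two of the changing bonds end, the alkene bond to C1 and the new bond to O8. Reactant end of the path, transition state, product end: in that order, the sum of the Wiberg orders of the changing bonds that end at one atom: C9 (C9-O8 and C1-C9): 1.80, 1.46, 1.81, the transition state's the lowest of the three.

With the reacting atoms in a ring of four at the transition state, closing C3-C1 and C9-O8 comes out in our computation with a 77.6 kcal/mol barrier in electronic energy above the minimum at the reactant end of the path at ωB97M-V/def2-TZVP//B3LYP-D3(BJ)/def2-SVP in the gas phase.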